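`[c:1]1([CH:6]([CH3:3])C)nc(c2[c:8]([cH:5]ccc2)[n:12]1-[c:9]1[cH:11]ccc[c:7]1[CH3:2])=O`

Two ring systems to keep track of here. One is a bicycle, a benzene ring fused to a six-membered ring that holds two nitrogens and a carbonyl group. The other is a single benzene ring, attached to the bicycle through one bond from N12 to C9.

`[c:1]1([CH:6]([CH3:3])C)nc(c2[c:8]([cH:5]ccc2)[n:12]1-[c:9]1[cH:11]ccc[c:7]1[CH3:2])=O`

The moving part is N12-C9, with the bicycle on one end and the aryl ring on the other. The origin of both energies and geometries is a neural network potential, OrbMol v2. Now the layout, read off the labels. The motion is a biaryl-type turn through the plane. Next to the axis, C1 bears a branched alkyl carbon, C8 belongs to a fused ring, C7 bears a methyl group and C11 bears a hydrogen. The hydrogens to track are H6 on C6, H11 on C11, H2 on the methyl group and H5 on the ring carbon beside C8. In the flat form C1 lines up with C11, and C8 with C7. Only this passage was computed, not the one that brings C1 past C7.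

The forecaster, with only the drawing in hand, saw both neighbours of N12 as crowded, with the isopropyl group on C1 on one side and a peri hydrogen, H5, pointing at the aryl ring on the other. It reasoned that the aryl ring had to sit almost perpendicular to the bicycle, a little off square for the asymmetry, with little conjugation to reward flattening, as the nitrogen lone pair was already committed to the heterocycle. In the flat form it pictured the methyl on C7 sliding past H5 while H11 passed the isopropyl group, and it judged this the easier of the two passages because the methyl stayed clear of the isopropyl group. It still counted a double clash across a short carbon-nitrogen bond, which brought the groups closer than a biaryl bond does. It allowed for relief, with H6 turning toward the aryl side to show its smallest face, the isopropyl group splaying away, both rings bending out of plane and the exocyclic angles widening. Even so, it judged the top strongly strained, on a par with a hindered, configurationally stable atropisomer.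

Time for the calculation, energy first and shape after. The potential was built to copy ωB97M-V/def2-TZVPD. Here are the energies. Barriers start from the starting minimum, as gas-phase electronic energy. The path takes a climb of 30.3 kcal/mol to the saddle point. The path began from a single initial conformer. Set that against the forecast. The guess for the barrier, 26.0 kcal/mol, lay 4.3 kcal/mol too low. The end minus the start comes to 0.0 kcal/mol, and the two count as level.

Next comes the shape of the path. The twist about N12-C9 reads 20° at the top, against about 90° at the outset and about 85° at the finish. On the twist at the start the forecaster offered 85°, which is about 5° too narrow. At the top the torsion angle C1-N12-C9-C7 comes to -164°. Then the contacts, one edge at a time. On the edge where C1 faces C11, the closest contact at the top is H6···H11 at 2.02 Å. Where C8 passes C7, H5···H2 closes to 2.23 Å at the top. After those, the hinge and the bond itself. The angle C1-N12-C9 reads 117° at the top, against 122° at the outset and 122° at the finish. The guess that the exocyclic angles would widen did not hold for this angle. N12-C9 stays at 1.44 Å throughout. Last, the isopropyl group. C1-C6 turns as well on the way, and at the top the torsion N12-C1-C6-C3 comes to -131°.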